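The forecaster saw the drawn structures, the list of bonds that change, the level of theory and the medium; it saw no energy, no length and no bond order. The reactant `CS[C:7](=[S:4])[O:2][C@@H:1]1C(=O)CCC[CH2:9]1` is a six-membered ring ketone. Its carbon C1, next to the ring carbonyl group, carries the oxygen O2, and O2 is joined to C7, which bears the thione sulfur S4 and a methylthio group. The neighbouring ring carbon C9 carries H9. The whole step is `CS[C:7](=[S:4])[O:2][C@@H:1]1C(=O)CCC[CH2:9]1>>CS[C:7]([SH:4])=[O:2].O=C1CCC[CH:9]=[CH:1]1`. H9-S4 forms, while H9-C9 breaks and C1-O2 breaks. C9-C1 rises to a double bond, O2-C7 rises to a double bond, and C7-S4 drops to a single bond. The products are `CS[C:7](=[O:2])[SH:4]` and the ring enone `O=C1[CH:1]=[CH:9]CCC1`. The reacting atoms H9, C9, C1, O2, C7 and S4 can close a ring of six atoms.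

The forecaster reasoned that the thione sulfur is a soft and only weakly basic acceptor that would not pull the hydrogen off by itself. It thought that the hydrogen transfer and the cleavage of the carbon-oxygen bond would have to go together, and that a step of this kind should carry an intrinsically high barrier. The forecaster argued that the cleavage would build positive character on C1, and that the ketone next to it should push the barrier up slightly. The forecaster expected the conjugation gained in the enone to help the thermochemistry, which should keep the transition state from lying far toward the products. For the geometry, it expected the carbon-oxygen bond to be noticeably stretched and the hydrogen to be on its way from carbon to sulfur. Both reacting bonds would then stand in the middle of their change, and the forecaster concluded that the transition state would be central.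

The geometry comes before the energy. At the reactant end the optimised path has C1-O2 measuring 1.45 Å at the reactant end of the path and H9-C9 measuring 1.10 Å. At the saddle point the carbon-oxygen bond appears as C1-O2 measuring 2.05 Å at the transition state. The forecast of 2.05 Å for C1-O2 came out exactly right, which counts as a hit. The bond from carbon to hydrogen is found as H9-C9 measuring 1.21 Å. On this length, the forecast of 1.40 Å for H9-C9 came out 0.19 Å too long. The new contact to sulfur is H9-S4 measuring 1.87 Å, against H9-S4 measuring 1.35 Å at the product end of the path. The ring of reacting atoms is described further by an angle H9-C9-C1-O2 of -24° at the transition state.

How far has each bond changed? For this question, the bond orders are of Wiberg's kind, in the IAO basis and the charges are IAO charges, at B3LYP-D3(BJ)/def2-SVP. In these terms, C1-O2 has covered 64% of the way to its product bond order at the transition state, and H9-C9 has covered 33% of the way to its product bond order. For the bond to sulfur, H9-S4 has covered 28% of the way to its product bond order. Over the set, the three forming and breaking bonds have made 41% of their change in bond order on average. As to where the saddle point lies, the blind forecast that the transition state would be central holds: the saddle point is central.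

The energies remain. By convention, what follows is electronic energy at ωB97M-V/def2-TZVP on geometries from B3LYP-D3(BJ)/def2-SVP in the gas phase wherever nothing else is named, with each barrier counted from the reactant at its lowest located minimum. Between the two sides the calculation gives an 8.1 kcal/mol reaction energy in electronic energy between the separate, relaxed molecules of the two sides at ωB97M-V/def2-TZVP//B3LYP-D3(BJ)/def2-SVP in the gas phase. With the functional of the geometry optimisation the climb comes out as a 37.7 kcal/mol barrier in electronic energy above the reactant at its lowest located minimum at B3LYP-D3(BJ)/def2-SVP in the gas phase. The reference treatment yields a 44.6 kcal/mol barrier in electronic energy above the reactant at its lowest located minimum at ωB97M-V/def2-TZVP//B3LYP-D3(BJ)/def2-SVP in the gas phase. The blind forecast of 37.0 kcal/mol for the barrier in electronic energy above the reactant at its lowest located minimum at ωB97M-V/def2-TZVP//B3LYP-D3(BJ)/def2-SVP in the gas phase came out 7.6 kcal/mol too low.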